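Question: follow the cycloaddition `CC(=O)[C:6]#[N+:5][O-:4].CC(C)(C)[C:9]#[CH:8]>>CC(=O)[c:6]1[n:5][o:4][cH:8][c:9]1C(C)(C)C` along its computed path and state where the transition state lies, how high the barrier is, and how the two new bonds stand along the way.

The bonds change in a ring of five atoms: O4, N5 and C6 from the one partner, C8 and C9 from the other. The three-atom partner is `CC(=O)[C:6]#[N+:5][O-:4]`. In it C6 carries an acetyl group and is drawn with a triple bond to N5, which bears a formal positive charge, and O4 is the terminal oxygen with the formal negative charge. The two-atom partner is the alkyne `CC(C)(C)[C:9]#[CH:8]`. Its C9 carries the tert-butyl group, and C8 is the end that holds a hydrogen. The product `CC(=O)[c:6]1[n:5][o:4][cH:8][c:9]1C(C)(C)C` is a five-membered ring in which the acetyl group and the tert-butyl group stand on neighbouring carbons.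

Reading the two sides against each other gives the list of changes. Two bonds form: C6-C9 forms between the two substituted carbons, and O4-C8 forms between the oxygen and the alkyne end that holds the hydrogen. As drawn, the triple bonds C6-N5 and C9-C8 both go down in order as they become part of the ring. Nothing is drawn as breaking.

Three things are open. Where on the path does the transition state lie? How high is it? How far apart are the atoms of each new bond at the top, and how do they stand near the product end?

Two conventions come in front of the numbers. On energies, barriers are counted from the complex of the two partners; unless something else is named they are given in electronic energy, in the gas phase, at B3LYP-D3(BJ)/def2-SVP. On bonding, bond orders are Wiberg bond orders in the IAO basis and charges are IAO charges.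

The place to look at near the reactant end is the pair of gaps that must close, one at each end of the alkyne. The calculation finds that at 25% of the stretch of the path in which the bonds change the electronic energy at B3LYP-D3(BJ)/def2-SVP in the gas phase is 17.3 kcal/mol above the complex of the two partners, with C6-C9 at 2.37 Å (bond order 0.24), O4-C8 at 2.29 Å (0.20). As for the saddle point itself, the transition state lies at 26% of the stretch of the path in which the bonds change. Measured by the bonds, judged by how far the bond changes have come, the transition state is early. On the two new bonds there, C6-C9 and O4-C8 are about equally far along at the transition state.

The height of the climb is then a 17.3 kcal/mol barrier in electronic energy above the complex of the two partners at B3LYP-D3(BJ)/def2-SVP in the gas phase. A single-point energy on the same geometry yields a 20.2 kcal/mol barrier in electronic energy above the complex of the two partners at ωB97M-V/def2-TZVP//B3LYP-D3(BJ)/def2-SVP in the gas phase.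

Does anything interrupt the path beyond the top? In the computed profile along the path the bonds change in one stage.

What remains is the product side, where the same two contacts and the energy are to be looked at again. There, at 74% of the stretch of the path in which the bonds change the electronic energy at B3LYP-D3(BJ)/def2-SVP in the gas phase is 22.8 kcal/mol below the complex of the two partners, with C6-C9 at 1.79 Å (bond order 0.91), O4-C8 at 1.73 Å (0.81).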